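How high is the barrier for each of these amides? We turn to the board and draw `O(C)c1ccc(cc1)C#Cc1cc[c:3]([C:4](=[O:2])[N:1]2[CH2:6]CC[C@@H]([CH2:5]2)O)cc1`, molecule A, and then `c1(C(F)(F)F)ccc2c(c1)[n:13][c:8]([C:11]([N:12]1[CH2:7]CSC[CH2:10]1)=[O:9])s2`, molecule B. The step, each time, is a turn about the carbon-nitrogen bond of a tertiary amide. We see at once what is alike: in both drawings the carbonyl carbon carries its oxygen, an aromatic ring carbon and a ring nitrogen, and that nitrogen closes a saturated ring through methylene groups. OrbMol v2 (a neural network potential) yielded both geometries and energies. Now we mark what differs at the moving part. In molecule A, C4 sits on a benzene ring at C3, and N1 belongs to a piperidine ring with a hydroxyl group on the carbon next to C5 and none on the carbon next to C6. In molecule B, C11 sits on the thiazole part of a benzothiazole at C8, which lies between the ring sulfur and N13, and N12 belongs to a thiomorpholine ring with its sulfur opposite the nitrogen. OrbMol v2 was trained to match ωB97M-V/def2-TZVPD. We begin with molecule A. Gas-phase electronic energy is meant, counted from the starting minimum. We write down a climb of 11.4 kcal/mol to the saddle point for molecule A. A single starting conformer stands behind each barrier. The end minus the start of molecule A is 0.3 kcal/mol, too little to call one the lower.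

We follow the ring carbons on nitrogen first. C6 and C5 of molecule A trade places: C6 is on the side of O2 in the starting form, C5 in the final form. The torsion O2-C4-N1-C6 of molecule A reads 62° at the top of the barrier, against about 5° in the starting form and about 155° in the final form. In the starting form the torsion O2-C4-N1-C5 of molecule A is about -155°, at the top of the barrier -61°, in the final form about -5°. At the top of the barrier C6 and C5 of molecule A straddle the carbonyl plane and lean toward O2. Then we mark the atoms at the axis. C4-N1 of molecule A moves from 1.37 Å through 1.44 Å at the top of the barrier to 1.37 Å. At the top of the barrier the total of the bond angles around N1 of molecule A comes to about 330°; it is 358° in the starting form and 357° in the final form. We finish on the carbonyl side. C4-O2 of molecule A is 1.22 Å in the starting form, 1.21 Å at the top of the barrier and 1.22 Å in the final form. C4-C3 of molecule A reads 1.49 Å at the top of the barrier, against 1.50 Å in the starting form and 1.50 Å in the final form. A turn about C3-C4 of molecule A comes with the motion.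

We move to molecule B, where the thiomorpholine ring needs a word first. The drawing makes C10 and C7 of molecule B equivalent: the two ends differ only in how the rest is folded. Our second entry is an 18.0 kcal/mol barrier for molecule B. The end of molecule B lies at 0.0 kcal/mol against the start, which counts as level. Again we follow the ring carbons on nitrogen. C10 and C7 of molecule B trade places: C10 is on the side of O9 in the starting form, C7 in the final form. At the top of the barrier the dihedral angle O9-C11-N12-C10 of molecule B comes to 67°; it is about -5° in the starting form and about 160° in the final form. The torsion angle O9-C11-N12-C7 of molecule B reads -67° at the top of the barrier, against about -160° in the starting form and about 5° in the final form. At the top of the barrier C10 and C7 of molecule B straddle the carbonyl plane and lean toward O9. We return to the atoms at the axis. C11-N12 of molecule B is 1.35 Å in the starting form, 1.41 Å at the top of the barrier and 1.35 Å in the final form. The total of the bond angles around N12 of molecule B reads about 340° at the top of the barrier, against 357° in the starting form and 357° in the final form. Last comes the carbonyl side. C11-C8 of molecule B moves from 1.51 Å through 1.50 Å at the top of the barrier to 1.51 Å. At the top of the barrier the tilt about C11-C8, counted from flat, of molecule B comes to about 0°; it is about 15° in the starting form and about 15° in the final form. A single saddle point was found per molecule, and more may exist. We set the barriers side by side on the board. The barrier of molecule B is 6.6 kcal/mol higher than that of molecule A. The carbonyl carbon of molecule A sits on a benzene ring and that of molecule B on a thiazole ring, and the rings on nitrogen carry different atoms. These are different molecules, so a gap in barrier need not come from the axis alone.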